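What can be read off the drawing before any number is asked for? The reactant `C[C:7](=O)[C:4](=O)[C:6](C)=[CH2:1]` carries two carbonyl carbons side by side, C7 and C4. C7 bears a methyl group and an oxygen, which makes it the carbon of an acetyl group. C4 bears its own oxygen and is bonded to C6. C6 carries a methyl group and a double bond to the methylene carbon C1.

Which bonds must change? In both channels C4-C7 breaks. In channel 1, `C[C:7](=O)[C:4](=O)[C:6](C)=[CH2:1]>>C[C:7](=O)[CH2:1][C:6](C)=[C:4]=O`, C7-C1 forms, C6-C1 drops to a single bond and C4-C6 rises to a double bond. The product `CC(=O)CC(C)=C=O` is an open chain. In channel 2, `C[C:7](=O)[C:4](=O)[C:6](C)=[CH2:1]>>C[C:7](=O)[C:6]1(C)[C:4](=O)[CH2:1]1`, C7-C6 forms and C4-C1 forms, while C6-C1 drops to a single bond. The product `CC(=O)C1(C)CC1=O` holds a ring of three carbons. In each channel the reacting atoms form a ring of four atoms at the transition state.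

What would one say from the structures alone? The forecaster pictured channel 1 as a shift of the acetyl group over an allyl-like unit whose charge would be spread by the oxygen on C4 and the methyl group on C6, but was mistaken about the methyl group, since an allyl charge sits on the end carbons and C6 is the middle one. It reasoned that the open-chain product should lie only moderately above the reactant. For channel 2 the forecaster reasoned that three changes would be demanded at once in a tight arrangement. The forecaster thought that the small ring with its carbonyl group would put that product well above the reactant, and that a quaternary centre on C6 would add to the cost. The forecaster expected that channel 1 would have the lower barrier.

What has to be fixed before an energy can be named? The convention: barriers are counted from the reactant as the data set optimised it on its own; unless something else is named they are given in electronic energy, in the gas phase, at B3LYP-D3/TZVP. The energies are the RGD1 data set's own, at B3LYP-D3/TZVP; the set assigned each saddle point to its reaction with a trained classifier and reports no path followed from any of them at a DFT level; bond orders and charges are ours, at B3LYP-D3(BJ)/def2-SVP on the data set's geometries. On the ranking of the two barriers, the blind forecast that channel 1 would have the lower barrier holds: the barrier in electronic energy at B3LYP-D3/TZVP in the gas phase (above the reactant as the data set optimised it on its own) on channel 2, 81.9 kcal/mol, is higher than that on channel 1, 67.8 kcal/mol. The blind forecast of 12.0 kcal/mol for the gap by which channel 1 would lie below the other, both barriers taken in electronic energy at B3LYP-D3/TZVP in the gas phase (above the reactant as the data set optimised it on its own), came out 2.1 kcal/mol too small.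

How do the two channels stand from the common zero? In the calculation, channel 1 has the lower barrier of the two channels told here, and the barrier in electronic energy at B3LYP-D3/TZVP in the gas phase (above the reactant as the data set optimised it on its own) of channel 2 lies 14.1 kcal/mol above that of channel 1. What of the two product sides? Here the reaction energy in electronic energy at B3LYP-D3/TZVP in the gas phase (between the molecules of the two sides, each as the data set optimised it on its own) on channel 1, 2.0 kcal/mol, is lower than that on channel 2, 20.0 kcal/mol.

How far has each bond come at the saddle point? That question needs a measure: the bond orders are of Wiberg's kind, in the IAO basis, at B3LYP-D3(BJ)/def2-SVP on the data set's geometries. For channel 1, C7-C1 has made 45% of its change in bond order at the transition state of channel 1, and C4-C7 has made 56% of its change in bond order. Channel 2 has three bonds to ask about: C4-C1 has made 72% of its change in bond order at the transition state of channel 2, C7-C6 has made 21% of its change in bond order, and C4-C7 has made 53% of its change in bond order. Set side by side, at the transition state of channel 2, C4-C7 is less advanced than C4-C1, and at the transition state of channel 2, C4-C7 is further along than C7-C6. Where does each saddle point stand between its two sides? By the averaged shares, the transition state is central in both channels. And how evenly do the bonds share the change? The computed answer is that the synchronicity at the transition state of channel 1, 0.90, is larger than that at the transition state of channel 2, 0.71.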